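Begin with what stays the same on both sides of the step: every bond survives, and the start and the end are drawn alike. Take `c1c2[nH]nc(Nc3cc4cc[n:1][c:8]([c:2]4[cH:9]c3)-[c:7]3[n:6](nc[cH:5]3)[CH3:3])c2ncc1`, case A, with its moving part at C7-C8, and `c1(-c2cc(C(=O)NC3CC3)ccc2C)c(n([n:10]2c(c1)n[n:15][c:11]2-[c:14]1[c:16](ccc[c:12]1F)[CH3:13])C)=O`, case B, with its moving part at C14-C11. In each the step is the passage of two linked aromatic rings through one plane. Each axis ties a five-membered ring to a six-membered ring. Behind both energies and geometries stands OrbMol v2 (a neural network potential). In case A the five-membered ring stands alone and the six-membered ring shares an edge with a benzene ring; in case B the six-membered ring stands alone and the five-membered ring shares an edge with a further six-membered ring.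

Find the axis of case A first, then read the atoms on either side of it. What do you see there? Next to the axis of case A, N6 bears a methyl group, C5 bears a hydrogen, C2 belongs to a fused ring and N1 is bare. Which atoms pass each other? In the flat form of case A N6 lines up with N1, and C5 with C2. How far does the turn go? The angle between the two ring planes of case A is about 45° in the form it leaves, 0° at the transition state and about 45° in the form it reaches. What does the dihedral read at the top? The dihedral angle N6-C7-C8-C2 of case A is 180° in the transition state. What sits nearest on each edge? On the edge where N6 of case A faces N1, the closest contact at the transition state is H3···N1 at 2.54 Å, and at the transition state, where C5 of case A meets C2, H5···H9 is down to 1.74 Å. Where does the bond itself go? C7-C8 of case A is 1.48 Å in the form it leaves, 1.49 Å in the transition structure and 1.48 Å in the form it reaches. Does the angle at C8 open? The angle C7-C8-C2 of case A goes from 121° in the form it leaves to 125° at the transition state and to 121° in the form it reaches. Now you can turn to the energies. Barriers start from the first minimum, as gas-phase electronic energy. The turn crosses a saddle point 5.5 kcal/mol above the start for case A. A single starting conformer stands behind each barrier. End minus start of case A is 0.1 kcal/mol, too little to call one the lower. The potential was fitted to ωB97M-V with def2-TZVPD.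

Do the same reading for case B, atom by atom, starting from the methyl group. Around C14-C11 of case B, C16 bears a methyl group, C12 bears a fluorine, N10 belongs to a fused ring and N15 is bare. Going through the plane brings C16 of case B past N15 and C12 past N10. The angle between the two ring planes of case B moves from about 60° through 18° at the saddle point to about 80°. On the edge where C16 of case B faces N15, the closest contact at the transition state is H13···N15 at 2.44 Å. And the energy? Here you meet a barrier of 17.1 kcal/mol for case B. The end of case B lies at 0.9 kcal/mol against the start, which counts as level. Each molecule has a single computed transition state here, and others may exist. How do the pair compare? Case A passes over a barrier 11.6 kcal/mol lower than that of case B. Now look away from the axes: case A carries a nitrogen link to a further fused ring system, and case B carries an amide with a cyclopropyl group. The molecules differ in more than the groups next to the axis.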